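Student: Which bonds are made and broken in `[CH:4]#[N+:2][S-:9].CC(C)C(=O)[CH:8]=[CH2:3]>>CC(C)C(=O)[C@@H:8]1[CH:4]=[N:2][S:9][CH2:3]1`, and what correction belongs on its reaction energy?

Tutor: Two bonds have to be made, C4-C8 and S9-C3. Of the bonds already there, C4-N2 goes from a triple bond to a double bond and C8-C3 drops to a single bond. As drawn, from left to right, this step is a 1,3-dipolar cycloaddition of a nitrile sulfide to an alkene.

Let us take the left side molecule by molecule. One is a linear chain of three heavy atoms, the nitrile sulfide: C4 carries a single hydrogen, N2 bears a formal positive charge, and S9, at the other end, bears a formal negative charge and has no further substituent. The other is a ketone with an isopropyl group on one side of its carbonyl and a vinyl group on the other. In that vinyl group, C8 carries one hydrogen and is the carbon joined to the carbonyl, while C3 is the methylene end with two hydrogens.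

The right side is a single molecule, a five-membered ring of C8, C4, N2, S9 and C3. Both formal charges are gone from the drawing, and N2 and S9 are neutral ring atoms. C8 is now a stereocentre, drawn in one configuration, with the ketone's acyl group as its substituent outside the ring.

In this class two molecules become one; a reaction energy here is the product side's energy less the reactant side's, taken between the separate, relaxed molecules of the two sides; energies, geometries and harmonic frequencies alike come from B3LYP-D3(BJ)/def2-SVP, gas phase. This step's reaction energy: -44.8 kcal/mol in electronic energy, -40.1 kcal/mol with zero-point energy; the correction is +4.7 kcal/mol. Joining two molecules into one turns part of their free motion into vibrations; each vibration holds zero-point energy even at absolute zero, and the product side carries more of that energy. Taking every class together, over 22,029 computed steps in which two molecules become one, none larger than 28 non-hydrogen atoms, the middle one of the corrections is +4.5 kcal/mol; four in five stay between +3.4 kcal/mol and +5.6 kcal/mol; for a similar step of a class not counted here: add 4.5 kcal/mol to its electronic reaction energy; margin 1.1 kcal/mol. That margin comes from the classes counted, most of them cycloadditions, and holds less often outside them. Among 792 counted steps of this class the median correction is +3.8 kcal/mol; +3.3 kcal/mol to +4.6 kcal/mol holds four in five; the step told here stands over that range. The finer rule puts the reaction energy with zero-point energy of a further step of the class at its electronic reaction energy plus 3.8 kcal/mol, margin 0.8 kcal/mol, as far as that range reaches from the median; what the margin covers is the correction's spread, not the error of a reaction energy. This step by the coarser rule: -40.3 kcal/mol, against -40.1 kcal/mol from the calculation, a gap of 0.2 kcal/mol, inside that rule's margin of 1.1 kcal/mol. The class's rule on this step: -44.8 kcal/mol plus 3.8 kcal/mol gives -41.0 kcal/mol, 0.9 kcal/mol from the computed -40.1 kcal/mol, outside the class's margin of 0.8 kcal/mol; here the coarser rule comes nearer. For steps much like this one the more reliable ωB97M-V/def2-TZVP puts the electronic reaction energy about 7 kcal/mol lower than B3LYP-D3(BJ)/def2-SVP does, which would make it about -52 kcal/mol for this step.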